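Consider `CC(C)/[CH:6]=[S+:7]/[O-:5].COC[C:3](C)=[CH2:2]>>COC[C@:3]1(C)[C@H:6](C(C)C)[S:7][O:5][CH2:2]1`. C6 carries an isopropyl group and one hydrogen, and S7, bonded to C6, bears a formal positive charge and holds O5, which bears a formal negative charge. On the alkene, C3 carries a methyl group and a methoxymethyl group, and C2 is a methylene end. Two bonds form, C6-C3 and O5-C2. C6-S7 drops to a single bond, and C3-C2 drops to a single bond as well. The reacting atoms form a ring of five atoms at the transition state, which is exo with methyl as the reference group. The step drawn here, read from left to right, is a 1,3-dipolar cycloaddition of a sulfine (a thiocarbonyl oxide) to an alkene.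

How high is the barrier at this saddle point, and from which starting point is it counted? What becomes of the number at other levels of theory, and in a continuum solvent?

What follows is electronic energy at ωB97M-V/def2-TZVP on geometries from B3LYP-D3(BJ)/def2-SVP in the gas phase wherever nothing else is named, with each barrier counted from the separated molecules. For this step the calculation gives a 21.8 kcal/mol barrier in electronic energy above the separated molecules at ωB97M-V/def2-TZVP//B3LYP-D3(BJ)/def2-SVP in the gas phase. The other starting point is the minimum in which the two partners lie as a complex, and from there the step faces a 28.3 kcal/mol barrier in electronic energy above the complex of the two partners at ωB97M-V/def2-TZVP//B3LYP-D3(BJ)/def2-SVP in the gas phase. How far apart do the two starting points lie? Counted from the complex of the two partners the barrier in electronic energy at B3LYP-D3(BJ)/def2-SVP in the gas phase is 10.8 kcal/mol higher than counted from the separated molecules. One caution: in a basis of this size each partner borrows the other's basis functions once the two are close, which lowers the complex and the transition state by a few kcal/mol against the separated molecules (basis-set superposition).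

The next question concerns the method alone, with the structures held as they are. On the geometries optimised at B3LYP-D3(BJ)/def2-SVP, the saddle point's and those of the minima on both sides, the barrier in electronic energy above the separated molecules in the gas phase comes to 9.4 kcal/mol at B3LYP-D3(BJ)/def2-SVP, 21.6 kcal/mol at M06-2X/def2-TZVP, 19.1 kcal/mol at PBE0-D3(BJ)/def2-TZVP, 24.7 kcal/mol at ωB97X-D/def2-TZVP and 21.8 kcal/mol at ωB97M-V/def2-TZVP. Each of these values can also be set against the level of the geometry itself. Taking the functionals one at a time, in electronic energy in the gas phase, the change from B3LYP-D3(BJ)/def2-SVP to M06-2X/def2-TZVP//B3LYP-D3(BJ)/def2-SVP raises the barrier, counted from the separated molecules, by 12.2 kcal/mol. For the second comparison, in electronic energy in the gas phase, the change from B3LYP-D3(BJ)/def2-SVP to PBE0-D3(BJ)/def2-TZVP//B3LYP-D3(BJ)/def2-SVP raises the barrier, counted from the separated molecules, by 9.7 kcal/mol. For the third, in electronic energy in the gas phase, the change from B3LYP-D3(BJ)/def2-SVP to ωB97X-D/def2-TZVP//B3LYP-D3(BJ)/def2-SVP raises the barrier, counted from the separated molecules, by 15.3 kcal/mol.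

Two solvents, each treated with two continuum models, complete the comparison. Going from the gas phase to a conductor-like polarizable continuum model of toluene at B3LYP-D3(BJ)/def2-SVP, in electronic energy, raises the barrier, counted from the separated molecules, by 1.9 kcal/mol, and going from the gas phase to the SMD (solvation model based on density) continuum model of toluene at B3LYP-D3(BJ)/def2-SVP, in electronic energy, raises the barrier, counted from the separated molecules, by 2.2 kcal/mol. For the second solvent, going from the gas phase to a conductor-like polarizable continuum model of acetonitrile at B3LYP-D3(BJ)/def2-SVP, in electronic energy, raises the barrier, counted from the separated molecules, by 3.6 kcal/mol, and going from the gas phase to the SMD (solvation model based on density) continuum model of acetonitrile at B3LYP-D3(BJ)/def2-SVP, in electronic energy, raises the barrier, counted from the separated molecules, by 3.4 kcal/mol.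

Where does the step lead? The ring of the product `COC[C@@:3]1(C)[CH2:2][O:5][S:7][C@H:6]1C(C)C` runs through C3, C6, S7, O5 and C2. The step shows a -29.3 kcal/mol reaction energy in electronic energy between the minima at the two ends of the path at B3LYP-D3(BJ)/def2-SVP in the gas phase. It also shows a -24.9 kcal/mol reaction energy in electronic energy between the minima at the two ends of the path at ωB97M-V/def2-TZVP//B3LYP-D3(BJ)/def2-SVP in the gas phase.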